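`CC[C:3]1=[CH:4][C:6](=O)[C@H:8]1Cl`

One bond has to be broken, C6-C8, and no new link between two atoms has to be made: C6-C4 rises to a double bond, C3-C8 rises to a double bond and C4-C3 drops to a single bond, all in the same step. The whole change is drawn as `CC[C:3]1=[CH:4][C:6](=O)[C@H:8]1Cl>>CC/[C:3]([CH:4]=[C:6]=O)=[CH:8]\Cl`.

The starting material, `CC[C:3]1=[CH:4][C:6](=O)[C@H:8]1Cl`, is a ketone built on a four-membered carbon ring with one double bond in the ring. Going round from that double bond, the ring atoms are C3, C4, C6 and C8. C3 carries an ethyl group and no hydrogen. C4 carries one hydrogen. C6 is the carbonyl carbon, with its oxygen outside the ring. C8 is a saturated carbon with one hydrogen and one chlorine, and it is the one stereocentre in the molecule. It is joined to C3 on one side and to C6 on the other, so the chlorine stands next to the carbonyl carbon and the ethyl group stands on the neighbouring ring carbon.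

The product, `CC/[C:3]([CH:4]=[C:6]=O)=[CH:8]\Cl`, is an isomer of the starting material: no atom leaves, none comes in, and no ring remains. One end of the open chain is a ketene unit, with C6 carrying the oxygen and C4 carrying its one hydrogen. C4 is joined to C3, which keeps the ethyl group. C8 now stands at the other end of the chain, still with its hydrogen and its chlorine. It is no longer a stereocentre. The double bond at C8 has a defined geometry instead: as drawn, the chlorine lies on the same side as the ethyl group and across from the ketene arm.

For this reaction's class there is a card, counted over 42 reactions that we computed ourselves; as drawn, each is an electrocyclic ring opening of a cyclobutenone to a vinylketene, and each has a path that joins its two ends; all of them are computed here along the path that forms the new stereogenic double bond in the (E) form, and have an alkyl group as their varied group. At ωB97M-V/def2-TZVP//B3LYP-D3(BJ)/def2-SVP in the gas phase, all energies are electronic; a barrier counts from the minimum at the reactant end of the path. Eight of ten barriers of the card lie between 25.0 kcal/mol and 33.3 kcal/mol; the median is 29.1 kcal/mol. With each member left out in turn, the median of the others misses its barrier by 2.5 kcal/mol on the mean and comes within two kcal/mol for 48% of them. The card's estimate for this reaction, made without it, comes to 29.1 kcal/mol. Its calculated barrier is 25.0 kcal/mol. This barrier lies at the lower edge of the span in which eight of ten of the card's barriers lie. The estimate came out 4.1 kcal/mol too high, a miss larger than the card's mean error of 2.5 kcal/mol. At the saddle point, C6-C8: between 2.09 Å and 2.19 Å in eight of ten of the card's reactions, 2.12 Å by the card's estimate, 2.10 Å in the calculation. The saddle point is central, judged by how far the bond changes have come.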